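`C[C@@H]1[C@@H](Br)[C@H:9]2[CH:2]=[CH:7][C@@H:8]1[C:5](=O)[O:4]2`

C9 carries the ring oxygen O4 and C8 carries the carbonyl carbon C5, so O4 and C5 make up an ester bridge between these two ring carbons. C9 also has C2 as a neighbour and C8 has C7, with a double bond between C2 and C7. The remaining bridge holds two saturated carbons: the one bonded to C9 bears the bromine, and the one bonded to C8 bears the methyl group. The step as drawn is `C[C@@H]1[C@@H](Br)[C@H:9]2[CH:2]=[CH:7][C@@H:8]1[C:5](=O)[O:4]2>>O=[C:5]=[O:4].C[C@@H]1[C@@H](Br)[CH:9]=[CH:2][CH:7]=[CH:8]1`.

The step drawn here, read from left to right, is a retro-Diels-Alder loss of carbon dioxide from the bicyclic adduct of a 2-pyrone and an alkene.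

Which bonds have to change? C8-C5 breaks and C9-O4 breaks, and carbon dioxide leaves. In the ring that stays, C2-C9 rises to a double bond, C8-C7 rises to a double bond, and C7-C2 drops to a single bond. O4-C5 rises to a double bond in the carbon dioxide.

How high is the saddle point on this path, and how many numbers can stand for that one height? A zero and a kind of energy have to be named for any answer. Unless something else is named, barriers are counted from the reactant at its lowest located minimum and given in electronic energy, in the gas phase, at ωB97M-V/def2-TZVP//B3LYP-D3(BJ)/def2-SVP. On that footing the step faces a 38.1 kcal/mol barrier at ωB97M-V/def2-TZVP//B3LYP-D3(BJ)/def2-SVP in the gas phase, in electronic energy, above the reactant at its lowest located minimum.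

What do the nuclear motions add to this bare electronic number? Zero-point energy is the vibrational energy that a molecule keeps even in its lowest vibrational state. With that term included, the step faces a 35.6 kcal/mol barrier at ωB97M-V/def2-TZVP//B3LYP-D3(BJ)/def2-SVP in the gas phase, in electronic energy with zero-point energy, above the reactant at its lowest located minimum. Passing to enthalpy, the calculation places a 36.0 kcal/mol barrier at ωB97M-V/def2-TZVP//B3LYP-D3(BJ)/def2-SVP in the gas phase, in enthalpy, above the reactant at its lowest located minimum at this saddle point. Free energy comes next, with a 35.1 kcal/mol barrier at ωB97M-V/def2-TZVP//B3LYP-D3(BJ)/def2-SVP in the gas phase, in free energy (harmonic, 1 atm), above the reactant at its lowest located minimum. A change of standard state gives a 35.1 kcal/mol barrier at ωB97M-V/def2-TZVP//B3LYP-D3(BJ)/def2-SVP in the gas phase, in free energy (harmonic, 1 M), above the reactant at its lowest located minimum. The low modes can be handled another way, and this treatment yields a 35.2 kcal/mol barrier at ωB97M-V/def2-TZVP//B3LYP-D3(BJ)/def2-SVP in the gas phase, in free energy (low modes after Grimme, 1 atm), above the reactant at its lowest located minimum. With the standard state changed once again, the step faces a 35.2 kcal/mol barrier at ωB97M-V/def2-TZVP//B3LYP-D3(BJ)/def2-SVP in the gas phase, in free energy (low modes after Grimme, 1 M), above the reactant at its lowest located minimum.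

How do these corrections look at the level of the geometry itself? There, the barrier, counted from the reactant at its lowest located minimum, falls by 2.5 kcal/mol when electronic energy with zero-point energy takes the place of electronic energy at B3LYP-D3(BJ)/def2-SVP in the gas phase. Likewise, the barrier, counted from the reactant at its lowest located minimum, falls by 2.1 kcal/mol when enthalpy takes the place of electronic energy at B3LYP-D3(BJ)/def2-SVP in the gas phase. For the last kind, the barrier, counted from the reactant at its lowest located minimum, falls by 3.0 kcal/mol when free energy (harmonic, 1 atm) takes the place of electronic energy at B3LYP-D3(BJ)/def2-SVP in the gas phase.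

What happens when the structures stay in place and the method of the energy is replaced? With the saddle point and the minima on both sides kept as optimised at B3LYP-D3(BJ)/def2-SVP, the barrier in electronic energy above the reactant at its lowest located minimum in the gas phase comes to 30.4 kcal/mol at B3LYP-D3(BJ)/def2-SVP, 29.6 kcal/mol at B3LYP-D3(BJ)/6-31G(d), 27.8 kcal/mol at B3LYP-D3(BJ)/def2-TZVP, 40.5 kcal/mol at M06-2X/6-31G(d) and 38.1 kcal/mol at ωB97M-V/def2-TZVP.

Each of these values can be set against the one from the level of the geometry. Changing the basis set alone, set against B3LYP-D3(BJ)/def2-SVP, B3LYP-D3(BJ)/6-31G(d)//B3LYP-D3(BJ)/def2-SVP moves the barrier, counted from the reactant at its lowest located minimum, by 0.8 kcal/mol: the two values count as about the same; both barriers are in electronic energy in the gas phase. With a different basis set again, set against B3LYP-D3(BJ)/def2-SVP, B3LYP-D3(BJ)/def2-TZVP//B3LYP-D3(BJ)/def2-SVP lowers the barrier, counted from the reactant at its lowest located minimum, by 2.6 kcal/mol; both barriers are in electronic energy in the gas phase. Changing the functional as well, set against B3LYP-D3(BJ)/def2-SVP, M06-2X/6-31G(d)//B3LYP-D3(BJ)/def2-SVP raises the barrier, counted from the reactant at its lowest located minimum, by 10.1 kcal/mol; both barriers are in electronic energy in the gas phase.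

Where does the step lead, once carbon dioxide has left the ring? The step has a -4.9 kcal/mol reaction energy at ωB97M-V/def2-TZVP//B3LYP-D3(BJ)/def2-SVP in the gas phase, in electronic energy, between the minima at the two ends of the path. The path shows a -8.4 kcal/mol reaction energy at B3LYP-D3(BJ)/def2-SVP in the gas phase, in electronic energy, between the minima at the two ends of the path.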